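In `C[CH:3]=[N+:8]=[N-:6].C[C:2]#[C:4]C(F)F>>C[C@H:3]1[N:8]=[N:6][C:4](C(F)F)=[C:2]1C` the bonds that have to be made are C3-C2 and N6-C4, and these two closures give a ring of five atoms. No bond is drawn as breaking outright: C3-N8 drops to a single bond, and the triple bond C2-C4 becomes a double bond. The partner `C[CH:3]=[N+:8]=[N-:6]` stays the same throughout. The other partner carries the one change. In `C[C:2]#[C:4]C(F)F` the carbon C4 bears a difluoromethyl group, and in `C[C:2]#[C:4]c1ccccn1` the same carbon bears a 2-pyridyl group, while C2 has a methyl group in both. The varied group sits directly on an atom that gains a bond: C4 is the carbon end of the new N6-C4 bond.

What does this exchange do to the barrier? Does it touch both new bonds at the transition state, or only the one at C4? And how evenly do the two bonds form in each member?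

As a convention for all energies here, unless something else is named, barriers are counted from the complex of the two partners and given in electronic energy, in the gas phase, at ωB97M-V/def2-TZVP//B3LYP-D3(BJ)/def2-SVP. Going from the difluoromethyl member to the 2-pyridyl member raises the barrier in electronic energy above the complex of the two partners at ωB97M-V/def2-TZVP//B3LYP-D3(BJ)/def2-SVP in the gas phase by 3.5 kcal/mol, from 17.0 kcal/mol to 20.5 kcal/mol.

The group stands on C4. The next bond to ask about is N6-C4. How long is it at each saddle point? N6-C4 at the transition state of the 2-pyridyl member, 2.45 Å, is longer than that bond at the transition state of the difluoromethyl member, 2.33 Å. The other new bond joins C3 to C2, at the far end of the forming ring. What does the calculation find there? C3-C2 at the transition state of the 2-pyridyl member, 2.20 Å, is shorter than that bond at the transition state of the difluoromethyl member, 2.28 Å.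

Distances are one measure and bond orders another. By bond order is meant the Wiberg bond order in the IAO basis, at B3LYP-D3(BJ)/def2-SVP. How far have the two forming bonds come on that scale? The mean share of their change in bond order that the two forming bonds have made at the transition state of the difluoromethyl member, 25%, and that at the transition state of the 2-pyridyl member, 25%, are about the same. In the calculation, the transition state is early in both members. How evenly do the two bonds change? The synchronicity at the transition state of the 2-pyridyl member, 0.72, is smaller than that at the transition state of the difluoromethyl member, 0.84.

Where does the step end? The products are `C[C:2]1=[C:4](C(F)F)[N:6]=[N:8][C@@H:3]1C` and `C[C:2]1=[C:4](c2ccccn2)[N:6]=[N:8][C@H:3]1C`, each with its group still on C4 and a double bond between C2 and C4. The reaction energy in electronic energy between the minima at the two ends of the path at ωB97M-V/def2-TZVP//B3LYP-D3(BJ)/def2-SVP in the gas phase for the difluoromethyl member, -56.8 kcal/mol, and that for the 2-pyridyl member, -56.4 kcal/mol, are about the same.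

Does the C3-C2 distance at the transition state go along with the barrier in this pair?

In this pair the lower barrier in electronic energy above the complex of the two partners at ωB97M-V/def2-TZVP//B3LYP-D3(BJ)/def2-SVP in the gas phase goes with the longer C3-C2 distance at the transition state.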